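In `c1cc(-[c:8]2nc[cH:3][n:9][n:1]2)ccn1.c1coc([C:2]#[CH:5])n1>>c1cc(-[c:8]2nc[cH:3][cH:5][c:2]2-c2ncco2)ccn1.[N:9]#[N:1]`, the bonds C8-C2 and C3-C5 form, and the bonds C8-N1 and N9-C3 break. Partner A is `c1cc(-[c:8]2nc[cH:3][n:9][n:1]2)ccn1`, which bears N1, C3, C8 and N9, and partner B is `[CH:5]#[C:2]c1ncco1`, which bears C2 and C5. The step drawn here, read from left to right, is a Diels-Alder reaction of a triazine or pyridazine with an alkyne in which dinitrogen leaves in the same kinetic step. From the saddle point the path followed at this level leads down to the aromatic ring and dinitrogen and passes the bicyclic adduct's geometry without stopping at a minimum.

In the six-membered ring of partner A, C8 and C3 lie opposite each other, with N1 and N9 bonded to one another on one side of the ring and a further nitrogen and a further carbon on the other. C8 carries a pyridine ring and C3 a hydrogen. In partner B, C2 carries a five-membered ring with oxygen and nitrogen in it, C5 carries a hydrogen, and a triple bond links the two. C8-C2 therefore joins the two ring-bearing carbons, and C3-C5 joins the two carbons that carry hydrogen. Once C8-N1 and N9-C3 are gone, N1 and N9 are bonded only to each other and leave as dinitrogen. The new six-membered ring holds C8, C2, C5, C3 and the two remaining atoms of the old ring. Which of the two new bonds has come further at the transition state? How far have the two ring bonds to nitrogen stretched by then? And which partner gives up electrons as the two meet?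

The saddle point shows C8-C2 at 2.61 Å and C3-C5 at 1.91 Å and C8-N1 at 1.38 Å and N9-C3 at 1.40 Å at the transition state. The starting values of the two ring bonds are C8-N1 measuring 1.34 Å at the reactant end of the path and N9-C3 measuring 1.33 Å. The bond orders are of Wiberg's kind, in the IAO basis and the charges are IAO charges, at B3LYP-D3(BJ)/def2-SVP. For the new bonds, the bond order of C8-C2 at the transition state, 0.17, is smaller than that of C3-C5, 0.50. In terms of progress, C3-C5 has made 34% of its change in bond order at the transition state, whereas C8-C2 has made 12% of its change in bond order. Turning to the ring bonds to nitrogen, C8-N1 has made 11% of its change in bond order, while N9-C3 has made 20% of its change in bond order. As for the sequence, along the path C3-C5 changes before C8-C2. Of the two ring bonds, along the path N9-C3 and C8-N1 change together. Over all four bonds, the four forming and breaking bonds have made 20% of their change in bond order on average at the transition state, and this is an early transition state. The path runs in two stages through a single transition state, with no minimum between them.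

The flow of electrons can be read from the charge on each partner: partner B has given up 0.05 e of charge at the transition state, and partner A has taken up 0.05 e of charge at the transition state. The frontier orbitals bear on the same question: the gap from the HOMO of partner A to the LUMO of partner B at B3LYP-D3(BJ)/def2-SVP, 5.4 eV, is larger than the gap from the HOMO of partner B to the LUMO of partner A at B3LYP-D3(BJ)/def2-SVP, 4.3 eV.

How high is the climb to this saddle point? Here the level is ωB97M-V/def2-TZVP//B3LYP-D3(BJ)/def2-SVP in the gas phase, energies are told in electronic energy and a barrier is measured from the complex of the two partners, save where something else is named. The calculation gives a 29.9 kcal/mol barrier at ωB97M-V/def2-TZVP//B3LYP-D3(BJ)/def2-SVP in the gas phase, in electronic energy, above the complex of the two partners. What does it cost to bend each partner into shape? The 20.0 kcal/mol of electronic energy to distort partner A, the 11.8 kcal/mol of electronic energy to distort partner B and the electronic interaction energy of -16.1 kcal/mol between them add up to the barrier of 15.7 kcal/mol in electronic energy above the separated molecules at B3LYP-D3(BJ)/def2-SVP in the gas phase. Where does the step end? The path closes with a reaction energy of -95.8 kcal/mol at ωB97M-V/def2-TZVP//B3LYP-D3(BJ)/def2-SVP in the gas phase, in electronic energy, between the minima at the two ends of the path.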